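`C[N:3]1[C:6](=[O:2])[C:8](=[O:10])[CH:5]=[C:7]1c1cccc([N+](=O)[O-])c1`

Off the drawing: N3 carries a methyl group, C7 carries a nitrophenyl ring with the nitro group meta to the point of attachment, C5 carries one hydrogen, and C6 and C8 are carbonyl carbons, with O2 on C6 and O10 on C8. The whole step as drawn: `C[N:3]1[C:6](=[O:2])[C:8](=[O:10])[CH:5]=[C:7]1c1cccc([N+](=O)[O-])c1>>C/[N:3]=[C:7](\c1cccc([N+](=O)[O-])c1)[CH:5]=[C:8]=[O:10].[C-:6]#[O+:2]`. As drawn, from left to right, this step is a loss of carbon monoxide from a pyrrole-2,3-dione to an imidoylketene.

The reactant is a five-membered ring of one nitrogen and four carbons, with two carbonyl groups side by side in it. Going round the ring, N3 is bonded to C6, C6 to C8, C8 to C5, C5 to C7, and C7 back to N3. C5-C7 is the one carbon-carbon double bond of the ring. C6 stands between the ring nitrogen and the other carbonyl carbon, so its two ring bonds are N3-C6, the amide bond, and C6-C8, the bond joining the two carbonyl carbons.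

Two bonds break, N3-C6 and C6-C8, and both belong to C6. That carbon departs with O2 as free carbon monoxide, and C6-O2 rises to a triple bond. No new pair of atoms gets bonded: the other changes are changes of order in what remains of the ring, which is now an open chain. N3-C7 rises to a double bond, C5-C7 drops to a single bond, and C8-C5 rises to a double bond. The new chain has an imine at N3 and C7, with the methyl group on N3 and the nitrophenyl ring on C7, and a ketene at C5 and C8, where C8 now bears C5 and O10 and nothing else.

The geometries come from B3LYP-D3(BJ)/def2-SVP; the barriers, electronic energies in the gas phase, count from the reactant at its lowest located minimum. From B3LYP-D3(BJ)/def2-SVP to ωB97M-V/def2-TZVP this step's barrier goes from 44.7 kcal/mol to 42.7 kcal/mol: by -2.0 kcal/mol. Eight of ten of the 84 steps of its class computed alike show a move between -3.9 kcal/mol and -1.6 kcal/mol, with a median of -2.6 kcal/mol: this step lies inside that span. The barrier at B3LYP-D3(BJ)/def2-SVP with the class's median added came within 1.3 kcal/mol of the barrier at ωB97M-V/def2-TZVP in eight of ten or more of these steps: allow for as much on a next step of the class. For this step the sum is 42.1 kcal/mol and the barrier at ωB97M-V/def2-TZVP 42.7 kcal/mol: 0.6 kcal/mol apart, within the allowance.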